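In `C/[CH:7]=[CH:9]/[CH:8]=[CH:4]/Cl.CCC[CH:2]=[O:6]>>CCC[C@@H:2]1[C@H:4](Cl)[CH:8]=[CH:9][C@H:7](C)[O:6]1` the bonds to be made are C4-C2 and C7-O6. C4, which bears the chlorine, is joined to C2, and C7, which bears the methyl group, is joined to O6, so the two ends of the diene meet the two ends of the carbonyl. The new six-membered ring holds C2, C4, C8, C9, C7 and O6. In the same step C2-O6, C4-C8 and C9-C7 each drop to a single bond, and C8-C9 rises to a double bond.

As drawn, this is the propyl member, in which the diene `C/C=C/C=C/Cl` meets the aldehyde `CCC[CH:2]=[O:6]`. The difluoromethyl member keeps that diene and takes `[O:6]=[CH:2]C(F)F` as its partner. The chlorine and the methyl group stay where they are. The one change is the group on C2, an atom that gains a bond, and the group sits directly on it. What does this exchange do to the barrier? Does it touch the bond at C2, the other new bond at O6, or both? And where does each member end?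

Throughout, unless the sentence names something else, read every energy as electronic energy at ωB97M-V/def2-TZVP on geometries from B3LYP-D3(BJ)/def2-SVP in the gas phase and every barrier as measured from the separated molecules. The calculation finds that going from the difluoromethyl member to the propyl member raises the barrier in electronic energy above the separated molecules at ωB97M-V/def2-TZVP//B3LYP-D3(BJ)/def2-SVP in the gas phase by 4.2 kcal/mol, from 19.2 kcal/mol to 23.4 kcal/mol.

The two saddle points come next, and the charges are IAO charges and the bond orders are of Wiberg's kind, in the IAO basis, at B3LYP-D3(BJ)/def2-SVP. On position along the path, the transition state is central in both members.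

The group sits on C2, and the next bond to ask about is C4-C2. How long is it in each member, and what charge do the other reacting atoms carry? In the optimised structures, the two members are about the same in the C4-C2 distance, the charge on C4, the charge on C7 and the charge on O6, all at the transition state. At C2 itself, the computed result is that the charge on C2 at the transition state of the difluoromethyl member, 0.13 e, is more negative than that at the transition state of the propyl member, 0.18 e.

Where does the step end? In the calculation, the reaction energy in electronic energy between the separate, relaxed molecules of the two sides at ωB97M-V/def2-TZVP//B3LYP-D3(BJ)/def2-SVP in the gas phase for the difluoromethyl member, -34.5 kcal/mol, is lower than that for the propyl member, -28.2 kcal/mol. For a second computed comparison of the barriers, the barrier in electronic energy above the separated molecules at B3LYP-D3(BJ)/def2-SVP in the gas phase for the difluoromethyl member, 12.7 kcal/mol, is lower than that for the propyl member, 18.6 kcal/mol.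

One bond remains, C7-O6, at the oxygen of the carbonyl. The optimised geometries have it that C7-O6 at the transition state of the propyl member, 2.02 Å, is shorter than that bond at the transition state of the difluoromethyl member, 2.09 Å.

Does the C7-O6 distance at the transition state go along with the barrier in this pair?

In this pair the lower barrier in electronic energy above the separated molecules at ωB97M-V/def2-TZVP//B3LYP-D3(BJ)/def2-SVP in the gas phase goes with the longer C7-O6 distance at the transition state.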